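Look with me at the groups around the reacting atoms: `CO/[C:4](=[N:1]\C)[N-:3][N+:8]#[C:9]c1ccc(Cl)cc1>>CO[c:4]1[n:1](C)[c:9](-c2ccc(Cl)cc2)[n:8][n:3]1`. As drawn, from left to right, this step is a ring closure of an N-imidoyl nitrile imine to a 4H-1,2,4-triazole.

What sits on C4 in the reactant? A methoxy group and two nitrogens: N1, joined to C4 by a double bond, and N3, joined to C4 by a single bond. N1 carries a methyl group. N3 carries a formal negative charge, and its other neighbour is N8, which carries a formal positive charge. N8 is joined to C9 by a triple bond, and C9 bears a para-chlorophenyl group. You can read the reactant as an open chain running N1, C4, N3, N8, C9. Which atoms must meet? The two ends of that chain, N1 and C9.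

Now turn to the right-hand side. The product is a neutral molecule with a five-membered ring, and the formal charges of the reactant are gone. How many bonds are new? One: C9-N1 forms, and N1 now has three carbon neighbours, namely C4, C9 and the methyl carbon. Is any bond gone? None breaks. What happens to the bonds of the chain, then? C4-N1 drops to a single bond. N3-C4 rises to a double bond. C9-N8, a triple bond in the reactant, is drawn as a double bond in the product.

Both levels are run on one set of geometries, from B3LYP-D3(BJ)/def2-SVP; the energies are electronic, in the gas phase; each reaction energy is taken between the reactant and the product, each at its lowest located minimum. For this step the calculation gives a reaction energy of -55.0 kcal/mol at M06-2X/def2-TZVP and of -58.8 kcal/mol at ωB97M-V/def2-TZVP; that is a shift of -3.8 kcal/mol. Over 65 counted steps of this class, the same change of level shifts the reaction energy by -3.8 kcal/mol in the median, by -4.2 kcal/mol to -3.1 kcal/mol in eight of ten; this step is among those counted and lies inside that span. Given a further step of the class, the reaction energy at ωB97M-V/def2-TZVP is estimated as the one at M06-2X/def2-TZVP less 3.8 kcal/mol, allowing 0.7 kcal/mol (how far that span reaches from its median); what the margin covers is the shift's spread among the counted steps, not the error of either level. On this step -55.0 kcal/mol less 3.8 kcal/mol gives -58.8 kcal/mol, which is the value computed at ωB97M-V/def2-TZVP to the tenth; taken over unchanged, the value at M06-2X/def2-TZVP would lie 3.8 kcal/mol from the one at ωB97M-V/def2-TZVP.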